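`CC1(Cc2ccccc2)C[C:6](=[O+:9][O-:4])C1`

The bonds to name are C6-O4 and C6-O9 in `CC1(Cc2ccccc2)C[C:6](=[O+:9][O-:4])C1>>C[C@]1(Cc2ccccc2)C[C@@:6]2(C1)[O:9][O:4]2`. C6-O4 is the new bond, and it closes on the oxygen that carries the formal negative charge. C6-O9 drops to a single bond, and the formal positive charge on O9 is gone with it. C6 is a member of a four-membered carbon ring, and the ring atom two bonds away from it bears a methyl and a benzyl group. The product has a three-membered ring of C6, O4 and O9, joined to the four-membered ring at C6.

As drawn, from left to right, this step is a closure of a carbonyl oxide to a dioxirane.

The saddle point and the minima on both sides were optimised at B3LYP-D3(BJ)/def2-SVP, and each other level in this text is a single point on those geometries. How high is the barrier to this closure, and what do the other levels give for the same saddle point? How far do those values lie from the value at the geometry's own level?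

Here the level is B3LYP-D3(BJ)/def2-SVP in the gas phase, energies are told in electronic energy and a barrier is measured from the reactant at its lowest located minimum, save where something else is named. For the closing of O4 onto C6, the calculation gives a barrier that comes to 19.2 kcal/mol in electronic energy above the reactant at its lowest located minimum at B3LYP-D3(BJ)/def2-SVP in the gas phase.

What do the single points give for this saddle point? The next level in turn yields a barrier that comes to 19.0 kcal/mol in electronic energy above the reactant at its lowest located minimum at M06-2X/def2-TZVP//B3LYP-D3(BJ)/def2-SVP in the gas phase. A further single point delivers a barrier that comes to 19.1 kcal/mol in electronic energy above the reactant at its lowest located minimum at ωB97X-D/6-311+G(d,p)//B3LYP-D3(BJ)/def2-SVP in the gas phase.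

What of the product, with the three-membered ring closed? Computed for the closed ring, the step has a -21.6 kcal/mol reaction energy in electronic energy between the reactant and the product, each at its lowest located minimum at B3LYP-D3(BJ)/def2-SVP in the gas phase. The next level brings a -26.6 kcal/mol reaction energy in electronic energy between the reactant and the product, each at its lowest located minimum at M06-2X/def2-TZVP//B3LYP-D3(BJ)/def2-SVP in the gas phase. The remaining single point brings a -22.4 kcal/mol reaction energy in electronic energy between the reactant and the product, each at its lowest located minimum at ωB97X-D/6-311+G(d,p)//B3LYP-D3(BJ)/def2-SVP in the gas phase.

How far do the barriers from the single points lie from the barrier at the geometry's own level? From B3LYP-D3(BJ)/def2-SVP to M06-2X/def2-TZVP//B3LYP-D3(BJ)/def2-SVP the barrier, counted from the reactant at its lowest located minimum, moves by 0.2 kcal/mol: the two values count as about the same; both barriers are in electronic energy in the gas phase. For the second single point, from B3LYP-D3(BJ)/def2-SVP to ωB97X-D/6-311+G(d,p)//B3LYP-D3(BJ)/def2-SVP the barrier, counted from the reactant at its lowest located minimum, moves by 0.1 kcal/mol: the two values count as about the same; both barriers are in electronic energy in the gas phase.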